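`C=C[C:8](N)([C-:1]=[NH2+:7])[C:2](=C)O`

Two changes in connectivity define this step: C1-C2 forms and C2-C8 breaks. In the reactant `C=C[C:8](N)([C-:1]=[NH2+:7])[C:2](=C)O` the carbon C8 carries four substituents: a vinyl group, an amino group, the hydroxy-substituted vinyl group that begins at C2, and the formally anionic carbon C1, which is drawn with a double bond to the cationic nitrogen N7. The group at C2 therefore leaves C8 and arrives at the neighbouring atom C1. In the product `C=C/[C:8](N)=[C:1](/[C:2](=C)O)[NH2:7]` the formal charges are gone. C1-N7 drops to a single bond and C1-C8 rises to a double bond, and N7 is now a plain amino nitrogen. At the saddle point the reacting atoms C1, C2 and C8 form a ring of three atoms, the migrating carbon bridging the two carbons between which it moves.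

The saddle point and the minima on both sides of it were optimised at B3LYP-D3(BJ)/def2-SVP in the gas phase; each of the other levels enters as a single point on those structures. How high is the barrier for this shift? How does the number respond when the level is exchanged and the structures are kept? What happens to the reaction energy?

One convention comes ahead of the energies: barriers are counted from the minimum at the reactant end of the path; unless something else is named they are given in electronic energy, in the gas phase, at B3LYP-D3(BJ)/def2-SVP. The shifts are taken up ahead of the barriers themselves, beginning with the change that removes the dispersion correction and keeps the basis set: set against B3LYP-D3(BJ)/def2-SVP, B3LYP/def2-SVP//B3LYP-D3(BJ)/def2-SVP moves the barrier, counted from the minimum at the reactant end of the path, by 0.8 kcal/mol, which counts as about the same, both in electronic energy in the gas phase. The second change exchanges the whole level: set against B3LYP-D3(BJ)/def2-SVP, M06-2X/def2-TZVP//B3LYP-D3(BJ)/def2-SVP raises the barrier, counted from the minimum at the reactant end of the path, by 1.8 kcal/mol, both in electronic energy in the gas phase.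

The barriers belong to the same sequence of levels: keeping the structures of the saddle point and of the minima on both sides as B3LYP-D3(BJ)/def2-SVP gave them, the barrier in electronic energy above the minimum at the reactant end of the path in the gas phase is 25.7 kcal/mol at B3LYP-D3(BJ)/def2-SVP, 24.9 kcal/mol at B3LYP/def2-SVP and 27.5 kcal/mol at M06-2X/def2-TZVP.

The reaction energies are a separate matter. The geometry's own level yields a reaction energy in electronic energy between the minima at the two ends of the path at B3LYP-D3(BJ)/def2-SVP in the gas phase that comes to -42.9 kcal/mol. The single point next in the sequence has a reaction energy in electronic energy between the minima at the two ends of the path at B3LYP/def2-SVP//B3LYP-D3(BJ)/def2-SVP in the gas phase that comes to -44.3 kcal/mol. The remaining single point leads to a reaction energy in electronic energy between the minima at the two ends of the path at M06-2X/def2-TZVP//B3LYP-D3(BJ)/def2-SVP in the gas phase that comes to -38.7 kcal/mol.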